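`COC(=O)[C:6]1=[CH:1][CH:5]=[CH:3]C1.FC(F)(F)[CH:7]=[O:9]>>COC(=O)[C@@:6]12C[C@@H:3]([CH:5]=[CH:1]1)[O:9][C@H:7]2C(F)(F)F`

`C[C:6]1=[CH:1][CH:5]=[CH:3]C1.FC(F)(F)[CH:7]=[O:9]>>C[C@@:6]12C[C@@H:3]([CH:5]=[CH:1]1)[O:9][C@H:7]2C(F)(F)F`

Read from left to right, both reactions drawn here are of one class: each is a hetero-Diels-Alder reaction of a diene with a heterodienophile.

Both reactions share one dienophile, trifluoroacetaldehyde, in which the carbon C7 carries a trifluoromethyl group and a hydrogen and is doubly bonded to the oxygen O9. Both also share one diene skeleton, a cyclopentadiene ring with the double bonds C6-C1 and C5-C3, joined by the single bond C1-C5, and with an unlabelled methylene carbon linking C3 to C6. In each reaction two bonds form: C6-C7 and C3-O9. The ends of the diene, C6 and C3, are thereby tied to the carbon and the oxygen of the aldehyde. As drawn, no bond breaks: C6-C1, C5-C3 and C7-O9 each drop to a single bond, and C1-C5 rises to a double bond.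

The one group that is changed stands on C6, an atom that gains a bond in the reaction. In the methoxycarbonyl member C6 carries an ester group, attached through its carbonyl carbon; in the methyl member it carries a methyl group. Each product is a bridged bicycle: a six-membered ring of C6, C1, C5, C3, O9 and C7, spanned by the methylene carbon between C3 and C6. The varied group stands on the bridgehead C6, and the trifluoromethyl group stands on the neighbouring C7.

The numbers compared are barriers at B3LYP-D3(BJ)/def2-SVP in the gas phase; gaps of 1.0 kcal/mol or less are left uncalled; either member's barrier starts from the separated molecules; one set of geometries, from B3LYP-D3(BJ)/def2-SVP, serves both kinds of energy, and the harmonic frequencies come from there too; 298.15 K and 1 atm, ideal gas, are the conditions of the free energies; two freely moving molecules have become one body at the saddle point, which trades translation and rotation for vibration, and the free energy counts this trade where the electronic energy does not.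

In electronic energy, the methoxycarbonyl member has a barrier of 8.2 kcal/mol and the methyl member one of 6.1 kcal/mol; the methyl member's is the lower by 2.1 kcal/mol.

In free energy the calculation gives 24.4 kcal/mol for the methoxycarbonyl member and 22.3 kcal/mol for the methyl member: the two lie 2.1 kcal/mol apart, and the methyl member has the lower barrier.

The methoxycarbonyl member's barrier moves by +16.2 kcal/mol from electronic energy to free energy, the methyl member's by +16.2 kcal/mol; the gap, the methyl member's barrier less the methoxycarbonyl member's, stays at -2.1 kcal/mol: no move, to the tenth.

Taking the counted pairs of the class together, 509 pairs of 516 reactions, a single barrier moves by a median of 15.2 kcal/mol, the gap of a pair by a median of 0.4 kcal/mol, signs left aside; eight of ten gaps keep within 0.7 kcal/mol; among the 357 pairs with a called gap in electronic energy the order is the same in free energy for 325, the other way round for none and too close to call for 32; this pair is among those counted.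

When a further pair of the class is taken up, the gap in free energy is usually found within 0.7 kcal/mol of the gap in electronic energy; a barrier by itself moves by 15.2 kcal/mol in the median, at least twice as far as a gap (0.4 kcal/mol); how true the harmonic treatment is lies outside these numbers.

Worked on this pair: a move of 0.0 kcal/mol, within the 0.7 kcal/mol that eight of ten keep; the pair's order holds: the methyl member has the lower barrier in electronic energy and in free energy.

How often such an estimate holds was counted on some computed cases of the class; for further cases it may hold less often.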